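The bonds to be made in `O=[C:6]=[CH:2]Br.COC(=O)[CH:7]=[O:5]>>COC(=O)[C@@H:7]1[C@H:2](Br)[C:6](=O)[O:5]1` are C2-C7 and C6-O5. The step drawn here, read from left to right, is a [2+2] cycloaddition of a ketene with a carbonyl compound to a beta-lactone. On the left stands `O=[C:6]=[CH:2]Br`, in which C2 carries a bromine and a hydrogen and is doubly bonded to C6, and C6 is doubly bonded to an oxygen as well. Its partner `COC(=O)[CH:7]=[O:5]` is an aldehyde: C7 carries a hydrogen and a methyl ester group and is doubly bonded to O5. On the right stands `COC(=O)[C@@H:7]1[C@H:2](Br)[C:6](=O)[O:5]1`, a four-membered ring of C2, C6, O5 and C7. The new bond C2-C7 joins the bromine-bearing carbon of the ketene to the aldehyde carbon. The new bond C6-O5 joins the carbonyl carbon of the ketene to the aldehyde oxygen. C2-C6 drops to a single bond. C7-O5 drops to a single bond. No bond is cut outright, and the product holds every atom of both reactants. In the ring, C6 is the carbonyl carbon of the lactone, and its oxygen lies outside the ring. C2 and C7 are drawn as stereocentres, each with a defined configuration, and neither reactant has a stereocentre. Reaction energies are differences between the separate, relaxed molecules of the two sides; both levels are run on one set of geometries, from B3LYP-D3(BJ)/def2-SVP; all energies are electronic energies in the gas phase. For this step the calculation gives a reaction energy of -38.3 kcal/mol at B3LYP-D3(BJ)/def2-SVP and of -32.6 kcal/mol at B3LYP-D3(BJ)/def2-TZVP: the reaction energy shifts by +5.7 kcal/mol. Over 383 counted steps of this class, the median shift is +6.3 kcal/mol, with eight of ten between +5.4 kcal/mol and +7.4 kcal/mol; among those counted, this step lies inside that span. On a further step of the class, the estimate of the reaction energy at B3LYP-D3(BJ)/def2-TZVP is the value at B3LYP-D3(BJ)/def2-SVP plus 6.3 kcal/mol, with a margin of 1.1 kcal/mol (how far that span reaches from its median); such a margin covers the move from one level to the other and says nothing of the error left at the second. For this step the rule yields -38.3 kcal/mol plus 6.3 kcal/mol, that is -32.0 kcal/mol; the calculation at B3LYP-D3(BJ)/def2-TZVP has -32.6 kcal/mol; the two values lie 0.6 kcal/mol apart, inside the margin.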